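`N#CC[C@H:8]1[CH2:9][CH:1]=[N:2]1`

C9-C8 breaks, C9-C1 rises to a double bond, N2-C8 rises to a double bond, and C1-N2 drops to a single bond: those four changes make up the whole of `N#CC[C@H:8]1[CH2:9][CH:1]=[N:2]1>>N#CC/[CH:8]=[N:2]\[CH:1]=[CH2:9]`. No two atoms that start apart end up bonded, and no hydrogen moves from one atom to another. One molecule goes in and one molecule comes out, with the same atoms in both. Nothing in either drawn structure carries a formal charge.

The reactant, `N#CC[C@H:8]1[CH2:9][CH:1]=[N:2]1`, is a four-membered ring of three carbons and one nitrogen. Going round the ring from the nitrogen, the atoms are N2, C1, C9 and C8, and C8 closes back onto N2. The ring as drawn has one double bond, between C1 and N2. N2 carries no hydrogen and no group. C1 carries one hydrogen. C9 is a methylene carbon with two hydrogens and no other group. C8 is the saturated carbon on nitrogen; it carries one hydrogen and a cyanomethyl group, and it is the one stereocentre drawn. That group is the only substituent on the ring. Its methylene carbon and its cyano group carry no labels, so neither is among the atoms that change bonds.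

The product, `N#CC/[CH:8]=[N:2]\[CH:1]=[CH2:9]`, has no ring. Read from the cyano end, the open chain runs through the unlabelled methylene carbon to C8, then N2, then C1, and it ends at C9. The N2-C1 single bond stands between the two double bonds of the chain. C9 is now the methylene end of a vinyl group on N2, with C1 as its inner carbon. C8 keeps its hydrogen and its cyanomethyl group, and in the product it is no longer a stereocentre. The triple bond of the cyano group is drawn the same on both sides.

For this reaction's class there is a card, counted over 44 reactions that we computed ourselves; as drawn, each is a four-electron ring opening of a 1-azetine, and each has a path that joins its two ends; all of them are computed here along the path that forms the new carbon-nitrogen double bond in the (Z) form, and start from a 1-azetine with a group at position 4, the saturated carbon on nitrogen. The level is ωB97M-V/def2-TZVP//B3LYP-D3(BJ)/def2-SVP in the gas phase, the energies are electronic, and a barrier counts from the minimum at the reactant end of the path. The card's median barrier is 39.2 kcal/mol, and eight of ten of its barriers lie between 35.7 kcal/mol and 42.9 kcal/mol. With each member left out in turn, the median of the others misses its barrier by 1.9 kcal/mol on the mean and comes within two kcal/mol for 68% of them. Made without this reaction, the estimate is 39.2 kcal/mol. Calculated, the barrier is 42.2 kcal/mol. Among the card's barriers this one lies inside the span that holds eight of ten. The estimate came out 3.0 kcal/mol too low, a miss larger than the card's mean error of 1.9 kcal/mol. At the saddle point, for C9-C8 the card's middle eight tenths run from 2.13 Å to 2.17 Å, the card's estimate is 2.16 Å, the calculated length 2.15 Å. As judged by how far its bonds have changed, the saddle point is central.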